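`C/[N:7]=[CH:6]/[O:8][CH:2]=O>>C[N:7]([CH:6]=[O:8])[CH:2]=O`

`C/[N:7]=[CH:6]/[O:8][C:2](=O)c1ccc(Br)cc1>>C[N:7]([CH:6]=[O:8])[C:2](=O)c1ccc(Br)cc1`

The two reactions shown share their class: either one, taken from left to right as drawn, is a Mumm rearrangement.

One swap separates the two reactions: the hydrogen on C2 in the hydrogen member is a 4-bromophenyl group in the 4-bromophenyl member. Left-hand side, each member: an open chain with a methyl group on N7, N7 double-bonded to C6, C6 single-bonded to O8, and O8 single-bonded to C2, which also carries a doubly bonded oxygen. Right-hand side, each member: N7 carries three carbons, namely the methyl carbon, C6 and C2, and O8 is attached to C6 alone. The bond changes are the same for both members. N7-C2 forms, and the left-hand side has no such bond. O8-C2 breaks. C6-O8 rises to a double bond. C6-N7 drops to a single bond. Note for later: the changed group sits directly on C2, an atom whose bonds change, on both sides of each reaction. On the left-hand side, its carbon neighbour C2 is joined to O8; on the right-hand side, C2 is joined to N7. The bromine of the 4-bromophenyl member stands on the ring carbon opposite the one bound to C2.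

What is compared throughout is the reaction energy at B3LYP-D3(BJ)/def2-SVP in the gas phase; reactants and products keep the structures optimised at B3LYP-D3(BJ)/def2-SVP, where their harmonic frequencies are computed as well; a difference of 1.0 kcal/mol or less is too close to call; above that, the lower reaction energy is the more negative or less positive one; for both members the reaction energy is taken between the reactant and the product, each at its lowest located minimum, right-hand side less left-hand side; the conditions behind a free energy are an ideal gas at 1 atm for each molecule, and 298.15 K.

In electronic energy the reaction energy of the hydrogen member is -23.0 kcal/mol and that of the 4-bromophenyl member -18.1 kcal/mol, so that the hydrogen member lies 4.9 kcal/mol lower.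

For the reaction energy in free energy the calculation returns -22.0 kcal/mol for the hydrogen member and -16.3 kcal/mol for the 4-bromophenyl member; the hydrogen member's reaction energy is the lower of the two, by 5.7 kcal/mol.

Subtracting the hydrogen member's reaction energy from the 4-bromophenyl member's gives the energy of a formal exchange: the 4-bromophenyl member's reaction forwards, the hydrogen member's backwards.

The shifts from electronic energy to free energy are +1.0 kcal/mol (the hydrogen member) and +1.8 kcal/mol (the 4-bromophenyl member); the difference was +4.9 kcal/mol and becomes +5.7 kcal/mol: a change of 0.8 kcal/mol.

Within the class (141 counted pairs from 117 reactions), 0.6 kcal/mol is the median size of a difference's change, 1.6 kcal/mol that of a reaction energy's shift; in eight pairs out of ten the change is 1.0 kcal/mol or less; of 100 pairs with a lower member in electronic energy, that member is still the lower in free energy in 95, the other one in none, and the call is too close in 5; the pairs counted for the class include this pair.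

For one more pair from the class, estimate the difference in free energy by the one in electronic energy; eight times out of ten the two lie within 1.0 kcal/mol; in 95 of the 100 ranked pairs the lower member stays the same; one reaction energy alone shifts by 1.6 kcal/mol in the median, at least double the 0.6 kcal/mol of a difference; what is measured is the change of the kind of energy, not the error of the harmonic treatment.

Held against that rule, this pair's difference changes by 0.8 kcal/mol, within the rule's 1.0 kcal/mol; the ranking is the same both times: the hydrogen member lies lower in electronic energy and in free energy.

How often such an estimate holds was counted on some computed cases of the class; for further cases it may hold less often.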